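In `CC[C@H:8]1[S:7][CH:1]=[C:2]1C>>CC/[CH:8]=[C:2](\C)[CH:1]=[S:7]`, an ethyl group sits on C8 and a methyl group on C2, while C1 carries a hydrogen and no substituent outside the ring. C8 is a stereocentre, and S7 links it to C1, so a four-membered ring closes through C2. As drawn, from left to right, this step is a four-electron ring opening of a 2H-thiete. Read from the drawing, S7-C8 breaks, S7-C1 rises to a double bond, C2-C8 rises to a double bond and C1-C2 drops to a single bond. That leaves an open chain with sulfur at one end and the ethyl group at the other.

The saddle point of this step and the minima on both sides were optimised at B3LYP-D3(BJ)/def2-SVP, and every other level discussed is a single point on those geometries. What does going from the level of the optimisation to each single point do to the barrier? How high is the barrier at each level, and what reaction energy stands beside it? The discussion that follows concerns this one saddle point and these levels alone. Unless something else is named, barriers are counted from the reactant at its lowest located minimum and given in electronic energy, in the gas phase, at B3LYP-D3(BJ)/def2-SVP.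

Two of the single points share a basis set, and they come first. In the calculation, set against B3LYP-D3(BJ)/def2-SVP, B3LYP/6-31G(d)//B3LYP-D3(BJ)/def2-SVP moves the barrier, counted from the reactant at its lowest located minimum, by 0.9 kcal/mol: the two values count as about the same; both barriers are in electronic energy in the gas phase. For the second of this pair, set against B3LYP-D3(BJ)/def2-SVP, M06-2X/6-31G(d)//B3LYP-D3(BJ)/def2-SVP raises the barrier, counted from the reactant at its lowest located minimum, by 5.2 kcal/mol; both barriers are in electronic energy in the gas phase. The third single point keeps the basis set of the optimisation: set against B3LYP-D3(BJ)/def2-SVP, PBE0-D3(BJ)/def2-SVP//B3LYP-D3(BJ)/def2-SVP raises the barrier, counted from the reactant at its lowest located minimum, by 4.0 kcal/mol; both barriers are in electronic energy in the gas phase. The fourth has a basis set of its own: set against B3LYP-D3(BJ)/def2-SVP, ωB97X-D/def2-TZVP//B3LYP-D3(BJ)/def2-SVP raises the barrier, counted from the reactant at its lowest located minimum, by 5.6 kcal/mol; both barriers are in electronic energy in the gas phase.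

Now the barriers themselves, in the same order, beginning from the level of the optimisation. The reference for the opening of the ring is a barrier of 23.1 kcal/mol at B3LYP-D3(BJ)/def2-SVP in the gas phase, in electronic energy, above the reactant at its lowest located minimum. The first single point yields a barrier of 22.2 kcal/mol at B3LYP/6-31G(d)//B3LYP-D3(BJ)/def2-SVP in the gas phase, in electronic energy, above the reactant at its lowest located minimum. Its partner on the same basis set yields a barrier of 28.3 kcal/mol at M06-2X/6-31G(d)//B3LYP-D3(BJ)/def2-SVP in the gas phase, in electronic energy, above the reactant at its lowest located minimum. The third single point comes out with a barrier of 27.1 kcal/mol at PBE0-D3(BJ)/def2-SVP//B3LYP-D3(BJ)/def2-SVP in the gas phase, in electronic energy, above the reactant at its lowest located minimum. The fourth comes out with a barrier of 28.7 kcal/mol at ωB97X-D/def2-TZVP//B3LYP-D3(BJ)/def2-SVP in the gas phase, in electronic energy, above the reactant at its lowest located minimum.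

There remains the other end of the path, the open chain `CC/C=C(\C)C=S`. The reference for this end is a reaction energy of -7.9 kcal/mol at B3LYP-D3(BJ)/def2-SVP in the gas phase, in electronic energy, between the reactant and the product, each at its lowest located minimum. The pair on one basis set shows a reaction energy of -9.2 kcal/mol at B3LYP/6-31G(d)//B3LYP-D3(BJ)/def2-SVP in the gas phase, in electronic energy, between the reactant and the product, each at its lowest located minimum and a reaction energy of -4.6 kcal/mol at M06-2X/6-31G(d)//B3LYP-D3(BJ)/def2-SVP in the gas phase, in electronic energy, between the reactant and the product, each at its lowest located minimum. The remaining two single points show a reaction energy of -2.9 kcal/mol at PBE0-D3(BJ)/def2-SVP//B3LYP-D3(BJ)/def2-SVP in the gas phase, in electronic energy, between the reactant and the product, each at its lowest located minimum and a reaction energy of -2.8 kcal/mol at ωB97X-D/def2-TZVP//B3LYP-D3(BJ)/def2-SVP in the gas phase, in electronic energy, between the reactant and the product, each at its lowest located minimum.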